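Notes to self on the ring closure of `CC[C:9](C)=[N+:6]=[N-:1]` with `C[C:2]#[C:8]CO`. Two new bonds are needed: C9-C2 forms, and N1-C8 forms. Nothing is marked as breaking outright. With labels the whole thing is `CC[C:9](C)=[N+:6]=[N-:1].C[C:2]#[C:8]CO>>CC[C@@:9]1(C)[N:6]=[N:1][C:8](CO)=[C:2]1C`.

Reading the drawn structures: in `CC[C:9](C)=[N+:6]=[N-:1]` the carbon C9 carries an ethyl and a methyl group and is doubly bonded to N6, which bears the formal positive charge; N1 is the terminal nitrogen with the formal negative charge. In `C[C:2]#[C:8]CO` the triple bond runs between C2, which carries the methyl group, and C8, which carries the hydroxymethyl group. In the product `CC[C@@:9]1(C)[N:6]=[N:1][C:8](CO)=[C:2]1C` there is a five-membered ring: C9, N6, N1, C8, C2. C9-N6 drops to a single bond. C2-C8 goes from triple as drawn to double as drawn. C9 ends up with four different neighbours, so it is a stereocentre in the product. The hydroxymethyl group sits next to nitrogen, the alkyne's methyl next to C9.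

The reacting atoms at the saddle point form a ring of five atoms, the same five named above.

Questions to carry along the path. Where in the stretch of bond change does the transition state lie? How long are C9-C2 and N1-C8 there, and what are their bond orders? How high is the climb? Does the path have one stage or several? And what do the two bonds look like once the energy has gone below the starting complex?

Conventions, so I do not mix things up later: barriers are counted from the complex of the two partners; unless something else is named they are given in electronic energy, in the gas phase, at B3LYP-D3(BJ)/def2-SVP. Also, the charges are IAO charges and the bond orders are of Wiberg's kind, in the IAO basis.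

On the shape of the path, along the path the bonds change in one stage.

Now the top of the path. The things to look at are the two gaps that close the ring, C9 to C2 and N1 to C8. In the calculation, at 31% of the stretch of the path in which the bonds change the electronic energy at B3LYP-D3(BJ)/def2-SVP in the gas phase is 19.4 kcal/mol above the complex of the two partners, with C9-C2 at 2.29 Å (bond order 0.28), N1-C8 at 2.33 Å (0.24). As for its position, judged by how far the bond changes have come, the transition state is early.

That top point defines the climb, which comes out as a barrier of 19.4 kcal/mol in electronic energy above the complex of the two partners at B3LYP-D3(BJ)/def2-SVP in the gas phase. A single-point check on the same geometries yields a barrier of 18.8 kcal/mol in electronic energy above the complex of the two partners at ωB97M-V/def2-TZVP//B3LYP-D3(BJ)/def2-SVP in the gas phase.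

When does each new bond pass its midpoint? For the carbon-carbon bond, C9-C2 reaches half of its change at 46% of the stretch of the path in which the bonds change. For the nitrogen-carbon bond, N1-C8 reaches half of its change at 55% of that stretch.

Next, a point on the product side of both midpoints. Look again at the same two distances and their bond orders, and at where the energy stands relative to the complex: at 74% of the stretch of the path in which the bonds change the electronic energy at B3LYP-D3(BJ)/def2-SVP in the gas phase is 10.7 kcal/mol below the complex of the two partners, with C9-C2 at 1.77 Å (bond order 0.83), N1-C8 at 1.86 Å (0.75).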